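Notes to self on this step. The forecaster had the structures, the changing bonds, the level and the medium in front of it, and no number of the calculation. The reaction as it looked at it: `CC[C:9]([CH:8]=[CH2:7])=[CH2:4].CO/[CH:5]=[CH:3]/C#N>>CC[C:9]1=[CH:8][CH2:7][C@@H:5](OC)[C@H:3](C#N)[CH2:4]1`.

As drawn, from left to right, this step is a Diels-Alder reaction.

Partner A is `[CH2:7]=[CH:8][C:9](=[CH2:4])CC`, which bears C4, C7, C8 and C9, and partner B is `CO/[CH:5]=[CH:3]/C#N`, which bears C3 and C5. C4 and C7 are the two outer carbons of partner A, with C9 and C8 between them, and C9 carries the ethyl group. C3 and C5 are neighbours in partner B: the cyano group stands on C3, the methoxy group on C5. Two bonds form, C7-C5 and C4-C3, and they close a six-membered ring. C8-C9 rises to a double bond, while C7-C8, C9-C4 and C5-C3 each drop to a single bond.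

The forecaster reasoned that the cyano group and the methoxy group would pull against each other and leave the alkene of partner B less electrophilic. It also thought that pairing C4 with C3 would be less than the electronically best arrangement. The forecaster concluded that both points would raise the barrier. It reasoned that C7-C5 should be the more developed bond since C5 would be the electrophilic end of the alkene and C7 would be the free end of partner A. It expected C4-C3 to be the less developed one. Both bonds should still be far from their final lengths at the transition state, and that transition state should stand central along the path.

Now the calculation. Unless something else is named, barriers are counted from the separated molecules and given in electronic energy, in the gas phase, at M06-2X/def2-TZVP//B3LYP-D3(BJ)/def2-SVP. Start with what the climb costs each partner. The 23.6 kcal/mol of electronic energy to distort partner A, the 14.0 kcal/mol of electronic energy to distort partner B and the electronic interaction energy of -17.1 kcal/mol between them add up to the barrier of 20.5 kcal/mol in electronic energy above the separated molecules at B3LYP-D3(BJ)/def2-SVP in the gas phase. For the height of the climb itself, the calculation arrives at a barrier of 26.5 kcal/mol at M06-2X/def2-TZVP//B3LYP-D3(BJ)/def2-SVP in the gas phase, in electronic energy, above the separated molecules. The blind forecast of 23.0 kcal/mol for the barrier in electronic energy above the separated molecules at M06-2X/def2-TZVP//B3LYP-D3(BJ)/def2-SVP in the gas phase proved 3.5 kcal/mol too low. The whole step then comes to a -38.8 kcal/mol reaction energy at M06-2X/def2-TZVP//B3LYP-D3(BJ)/def2-SVP in the gas phase, in electronic energy, between the separate, relaxed molecules of the two sides.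

On the orbital side, partner A brings the HOMO of partner A at -6.4 eV at B3LYP-D3(BJ)/def2-SVP and the LUMO of partner A at -0.8 eV at B3LYP-D3(BJ)/def2-SVP. Partner B brings the HOMO of partner B at -7.0 eV at B3LYP-D3(BJ)/def2-SVP and the LUMO of partner B at -1.0 eV at B3LYP-D3(BJ)/def2-SVP. The gap from the HOMO of partner B to the LUMO of partner A at B3LYP-D3(BJ)/def2-SVP, 6.2 eV, is larger than the gap from the HOMO of partner A to the LUMO of partner B at B3LYP-D3(BJ)/def2-SVP, 5.5 eV.

Next, the geometry of the saddle point. The optimised structure has C7-C5 measuring 2.16 Å at the transition state. The forecast of 2.22 Å for C7-C5 proved 0.06 Å too long, which counts as a hit. The other forming bond comes in with C4-C3 measuring 2.27 Å. The forecast of 2.32 Å for C4-C3 proved 0.05 Å too long, which counts as a hit. For scale, the finished ring has C7-C5 measuring 1.55 Å at the product end of the path and C4-C3 measuring 1.55 Å.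

By bond order is meant the Wiberg bond order in the IAO basis, by charge the IAO charge, at B3LYP-D3(BJ)/def2-SVP. On that scale the saddle point carries a bond order of 0.41 for C7-C5 at the transition state and a bond order of 0.35 for C4-C3. Inside partner A the shifting bonds stand at a bond order of 1.37 for C8-C9, a bond order of 1.48 for C7-C8 and a bond order of 1.46 for C9-C4. The alkene of partner B stands at a bond order of 1.34 for C5-C3. The calculation also assigns a synchronicity of 0.93 at the transition state, and the path has a single stage. C7-C5 has made 41% of its change in bond order at the transition state, and C4-C3 has made 36% of its change in bond order. On average the two forming bonds stand at 39% of their change in bond order. The blind forecast that the transition state would be central does not hold: the transition state is early.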